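How do the endo and exo paths of `[CH2:6]=[CH:3][C:2](=[CH2:9])C` with `O=C1[CH:4]=[CH:8]C(=O)N1C1CC1` compare?

Let us take it one step at a time and start with the drawings. In the first molecule, C2 carries the methyl group and is joined to C3 and to the methylene end C9. C3 carries a hydrogen and is joined to the other methylene end, C6. In the second molecule, C4 and C8 are the two ring carbons of the double bond, and each carries a hydrogen. Each of them is also bonded to a carbonyl group, and those two carbonyl groups flank a nitrogen that carries a cyclopropyl group. That ring has five atoms.

Now the bonds. C6-C4 forms and C9-C8 forms, so two new bonds join the molecules. C3-C2 rises to a double bond. C6-C3 drops to a single bond, C2-C9 drops to a single bond, and C4-C8 drops to a single bond. At the transition state the reacting atoms form a ring of six atoms. With labels on the reacting atoms, the reaction is `C[C:2]([CH:3]=[CH2:6])=[CH2:9].O=C1N(C2CC2)C(=O)[CH:8]=[CH:4]1>>C[C:2]1=[CH:3][CH2:6][C@H:4]2C(=O)N(C3CC3)C(=O)[C@H:8]2[CH2:9]1`.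

Here is the fork. Both paths make and change these same bonds, and they go by the names endo and exo. The endo path ends in `CC1=CC[C@H]2C(=O)N(C3CC3)C(=O)[C@H]2C1` and the exo path ends in `CC1=CC[C@@H]2C(=O)N(C3CC3)C(=O)[C@@H]2C1`. These are mirror images, and the hand drawn is arbitrary, as each path gives both enantiomers.

The forecaster reasoned that the two carbonyl groups would overlap with the diene at C3 and C2 on the endo path. It reasoned that the flat ring and the flat diene would also stack in that geometry. The forecaster expected that the exo path would lose this overlap and this contact. The forecaster judged that the cyclopropyl group would be too remote to shift the preference. The forecaster thought that the methyl group on C2 would be too far from C6-C4 and C9-C8 to matter in either geometry. The forecaster expected that the endo path would have the lower barrier, and it guessed a size for the gap.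

One convention comes first: what follows is electronic energy at ωB97M-V/def2-TZVP on geometries from B3LYP-D3(BJ)/def2-SVP in the gas phase wherever nothing else is named, with each barrier counted from the separated molecules. The blind forecast that the endo path would have the lower barrier holds: the barrier in electronic energy above the separated molecules at ωB97M-V/def2-TZVP//B3LYP-D3(BJ)/def2-SVP in the gas phase on the endo path, 10.5 kcal/mol, is lower than that on the exo path, 15.2 kcal/mol. Now the size of the gap. The blind forecast of 2.0 kcal/mol for the gap by which the endo path would lie below the other, both barriers taken in electronic energy above the separated molecules at ωB97M-V/def2-TZVP//B3LYP-D3(BJ)/def2-SVP in the gas phase, came out 2.7 kcal/mol too small.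

Set side by side, the barrier in electronic energy above the separated molecules at ωB97M-V/def2-TZVP//B3LYP-D3(BJ)/def2-SVP in the gas phase of the exo path lies 4.7 kcal/mol above that of the endo path. In the calculation, the endo path is favoured over the exo path, of the paths computed.

Let us walk to each transition state, with one yardstick in hand: the bond orders are of Wiberg's kind, in the IAO basis, at B3LYP-D3(BJ)/def2-SVP. Take the endo path: C9-C8 at the endo transition state, 2.26 Å, is shorter than C6-C4, 2.31 Å. In terms of progress, at the endo transition state, C9-C8 and C6-C4 are about equally far along. Turn to the exo path: C9-C8 at the exo transition state, 2.26 Å, is shorter than C6-C4, 2.31 Å. In terms of progress, at the exo transition state, C9-C8 and C6-C4 are about equally far along. Placed next to each other, the two paths are about the same in the C6-C4 distance, the C9-C8 distance, the mean share of their change in bond order that the two forming bonds have made and the synchronicity, all at the transition state.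

Where does the saddle point lie on each path? The transition state is early in both paths.

And the products? The reaction energy in electronic energy between the separate, relaxed molecules of the two sides at ωB97M-V/def2-TZVP//B3LYP-D3(BJ)/def2-SVP in the gas phase on the endo path, -52.3 kcal/mol, is lower than that on the exo path, -49.9 kcal/mol. Since enantiomers are equal in energy, this gap can only come from the conformers computed.

Last comes a second pair of barriers: the barrier in electronic energy above the separated molecules at B3LYP-D3(BJ)/def2-SVP in the gas phase on the exo path, 8.4 kcal/mol, is higher than that on the endo path, 3.3 kcal/mol.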